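Notes to self, two reactions as drawn. The 3-chlorophenyl member: `CC(C)(c1cccc(Cl)c1)[C:6]#[CH:2].C[S:7][OH:5]>>CC(C)(c1cccc(Cl)c1)[C:6](=[CH2:2])[S@@:7](C)=[O:5]`. The chloro member: `CC(C)(Cl)[C:6]#[CH:2].C[S:7][OH:5]>>CC(C)(Cl)[C:6](=[CH2:2])[S@@:7](C)=[O:5]`.

The two reactions shown share their class: either one, taken from left to right as drawn, is a syn addition of a sulfenic acid to an alkyne over five centres, giving the vinyl sulfoxide.

Same in both: the left-hand side holds two molecules, a terminal alkyne and the sulfenic acid. In the alkyne, C6 and C2 share a triple bond, and C2 carries one hydrogen. In the acid, S7 bears a methyl group and O5, and O5 bears H5. The right-hand side is one molecule, the vinyl sulfoxide. There C2-C6 is drawn as a double bond, C2 is a methylene end that includes H5, and C6 bears S7. The sulfur-oxygen bond is drawn single on the left and double on the right. Two bonds are new on the right: C2-H5 forms, and C6-S7 forms. One is gone: O5-H5 breaks.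

Now the one changed group. It hangs on the unlabelled carbon bonded to C6, the one with two methyl groups. In the 3-chlorophenyl member that carbon bears the ring, with its chlorine at the meta position; in the chloro member it bears a chlorine directly. On both sides of both reactions the group stands one atom away from C6, attached to no atom whose bonds change.

Either member's reaction energy is a difference between the separate, relaxed molecules of the two sides: right-hand side less left-hand side; a difference of 1.0 kcal/mol or less is too close to call; above that, the lower reaction energy is the more negative or less positive one; the reaction energies compared come from the single level B3LYP-D3(BJ)/def2-SVP, for the gas phase; the structures of reactants and products were optimised once, at B3LYP-D3(BJ)/def2-SVP, and their harmonic frequencies come from that level too; in the free energies the temperature is 298.15 K and each molecule is an ideal gas at 1 atm; a product that is one molecule has less free motion than the two reactants had, and only the free energy counts that loss of entropy.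

Taken in electronic energy, the reaction energy is -27.6 kcal/mol in the 3-chlorophenyl member's case and -28.2 kcal/mol in the chloro member's: a difference of 0.6 kcal/mol, too close to call.

The 3-chlorophenyl member has a reaction energy of -10.7 kcal/mol in free energy, the chloro member one of -12.6 kcal/mol; the difference comes to 1.9 kcal/mol, and the lower value belongs to the chloro member.

The difference, the chloro member's reaction energy less the 3-chlorophenyl member's, is what a formal exchange would cost or give: the chloro member's reaction forwards together with the 3-chlorophenyl member's backwards.

As the kind of energy changes, the 3-chlorophenyl member's reaction energy shifts by +16.9 kcal/mol, the chloro member's by +15.6 kcal/mol; the difference reads -0.6 kcal/mol in electronic energy and -1.9 kcal/mol in free energy and so changes by 1.3 kcal/mol.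

Within the class (217 counted pairs from 172 reactions), 0.4 kcal/mol is the median size of a difference's change, 14.9 kcal/mol that of a reaction energy's shift; in eight pairs out of ten the change is 0.8 kcal/mol or less; ranking is possible in electronic energy for 144 pairs: in free energy the ranking comes out the same in 135, opposite in none, too close to call in 9; this pair was itself counted.

On a further pair from this class, the difference in electronic energy serves as the estimate in free energy, to within 0.8 kcal/mol eight times out of ten; of the 144 ranked pairs the ranking survives in 135; single reaction energies are shifted at least twice as much, 14.9 kcal/mol against 0.4 kcal/mol in the median; the 0.8 kcal/mol reflects how the differences scatter, not how accurate the harmonic treatment is.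

This pair: a change of 1.3 kcal/mol in the difference, outside the 0.8 kcal/mol that covers eight pairs in ten; the call is too close in electronic energy; in free energy the lower reaction energy belongs to the chloro member.

How often such an estimate holds was counted on some computed cases of the class; for further cases it may hold less often.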